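What barrier does each orientation of the addition of `Cl[C:4]#[CH:7]` to `CC[C:6](C(=O)OC)=[N+:3]=[N-:5]` have, and can the two orientations be told apart?

In the diazo compound as drawn, C6 carries an ethyl group and a methyl ester group and is doubly bonded to N3, which bears the positive formal charge. N3 is joined to the terminal N5, which bears the negative formal charge. In the alkyne, C4 carries the chlorine and C7 carries a hydrogen, and the two carbons are joined by the triple bond. The diazo unit offers two reacting ends, C6 and N5, and the alkyne offers two carbons to receive them. Two pairings are possible, and two bonds form in each.

The first pairing is the substituted carbon at nitrogen path: `CC[C:6](C(=O)OC)=[N+:3]=[N-:5].Cl[C:4]#[CH:7]>>CC[C@:6]1(C(=O)OC)[N:3]=[N:5][C:4](Cl)=[CH:7]1`. Here C6-C7 and N5-C4 form. C6, N3, N5, C4 and C7 make up the drawn ring, with the chlorine on the ring carbon bonded to N5, and C6-N3 drops to a single bond while C4-C7 drops to a double bond.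

The second pairing is the substituted carbon at carbon path: `CC[C:6](C(=O)OC)=[N+:3]=[N-:5].Cl[C:4]#[CH:7]>>CC[C@@:6]1(C(=O)OC)[N:3]=[N:5][CH:7]=[C:4]1Cl`. Here C6-C4 and N5-C7 form instead. The product, `CC[C@@:6]1(C(=O)OC)[N:3]=[N:5][CH:7]=[C:4]1Cl`, has a five-membered ring of C6, N3, N5 and the two alkyne carbons, but the chlorine now stands on the ring carbon bonded to C6, the carbon with the ethyl and ester groups. C7, with its hydrogen, is the ring carbon bonded to N5.

From the structures alone, one would expect the two pairings to differ in how well the ends of the diazo unit suit the ends of the alkyne. The forecaster reasoned that C6 would be the nucleophilic end of the dipole and N5 the electrophilic end. The forecaster thought that the chlorine would polarise the triple bond and make C4 the better partner for N5 and C7 the better acceptor for C6. The forecaster argued that a chlorine on C4 would be brought into the region of the ethyl and ester groups if C6 approached C4, and that a chlorine beside the slim N5 would cost almost nothing. The forecaster expected that the path with C4 bonded to nitrogen would have the lower barrier.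

The setting, unless another is named: electronic energy, ωB97M-V/def2-TZVP//B3LYP-D3(BJ)/def2-SVP, the gas phase; a barrier is measured from the separated molecules. On the barrier of each path, the blind forecast that the substituted carbon at nitrogen path would have the lower barrier does not hold: the barrier in electronic energy above the separated molecules at ωB97M-V/def2-TZVP//B3LYP-D3(BJ)/def2-SVP in the gas phase on the substituted carbon at carbon path, 17.1 kcal/mol, and that on the substituted carbon at nitrogen path, 17.0 kcal/mol, are about the same.

The saddle points come next. The charges are IAO charges and the bond orders are of Wiberg's kind, in the IAO basis, at B3LYP-D3(BJ)/def2-SVP. In the optimised structures of both paths the reacting atoms form a ring of five atoms, and both have the s-trans shape: the carbonyl group on C6 has its oxygen on the side of its bond to C6 away from the double bond C6-N3. The transition state is early in both paths.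

Start with the orientation that joins C6 to C7. C6-C7 has made 28% of its change in bond order at the transition state of the substituted carbon at nitrogen path, and N5-C4 has made 23% of its change in bond order. The alkyne carbons at this saddle point carry a charge of -0.25 e on C7 and a charge of -0.13 e on C4.

Now the other orientation, in which C6 meets C4. C6-C4 has made 28% of its change in bond order at the transition state of the substituted carbon at carbon path, and N5-C7 has made 25% of its change in bond order. Its alkyne carbons carry a charge of -0.13 e on C4 and a charge of -0.25 e on C7. For the atoms of the diazo unit, the two paths are about the same in the charge on C6 and the charge on N5, all at the transition state.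

Setting the two barriers side by side, the barrier in electronic energy above the separated molecules at ωB97M-V/def2-TZVP//B3LYP-D3(BJ)/def2-SVP in the gas phase of the substituted carbon at nitrogen path and that of the substituted carbon at carbon path lie 0.1 kcal/mol apart, which counts as about the same. The substituted carbon at nitrogen path and the substituted carbon at carbon path lie too close to name a winner.

Each path ends in its own five-membered ring, and the reaction energy in electronic energy between the separate, relaxed molecules of the two sides at ωB97M-V/def2-TZVP//B3LYP-D3(BJ)/def2-SVP in the gas phase on the substituted carbon at carbon path, -53.5 kcal/mol, and that on the substituted carbon at nitrogen path, -53.9 kcal/mol, are about the same. For comparison, the barrier in electronic energy above the separated molecules at B3LYP-D3(BJ)/def2-SVP in the gas phase on the substituted carbon at carbon path, 13.0 kcal/mol, and that on the substituted carbon at nitrogen path, 13.9 kcal/mol, are about the same.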